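Bonds to make and break, read off `C[C:4](/[CH:2]=[C:7](/c1ccc(Br)cc1)[CH:6]=[CH2:5])=[C:1]=O>>C[C:4]1=[CH:2][C:7](c2ccc(Br)cc2)=[CH:6][CH2:5][C:1]1=O`: C1-C5 forms, and no bond breaks. As drawn, from left to right, this step is a six-electron ring closure of a dienylketene to a cyclohexa-2,4-dienone. The reactant is an open chain of six carbons, running C1, C4, C2, C7, C6, C5. C1 is the ketene carbon, double-bonded to the oxygen and to C4. C4 bears a methyl group and is single-bonded to C2. C2 carries one hydrogen and is double-bonded to C7. C7 bears a para-bromophenyl group and is single-bonded to C6. C6 carries one hydrogen and is double-bonded to C5, a methylene end with two hydrogens. C1 and C5 are the two ends of the chain, and joining them gives a product with a ring of six carbons. In the drawing, C1-C4 drops to a single bond, C2-C7 drops to a single bond, and C6-C5 drops to a single bond. C4-C2 rises to a double bond, and C7-C6 rises to a double bond. In the product, C1 is a ring ketone carbon with C4 and C5 as its carbon neighbours, and C5 is a ring methylene between C1 and C6. The geometries are those optimised in the gas phase, and a solvent model enters by single-point energies on them; all barriers rest on electronic energies from B3LYP-D3(BJ)/def2-SVP; every barrier is taken from the minimum at the reactant end of the path. For this step a barrier of 6.4 kcal/mol in the gas phase stands beside one of 5.9 kcal/mol in a conductor-like polarizable continuum model of acetonitrile: a change of -0.5 kcal/mol. Across the 67 steps counted in this class, the shift of the barrier has -0.4 kcal/mol as its median and -0.5 kcal/mol to -0.1 kcal/mol as the span of eight in ten; this step, itself counted, lies at the lower edge of that span. With a further step of the class in view, the barrier in the conductor-like model of acetonitrile is estimated as the one in the gas phase less 0.4 kcal/mol, in most cases within 0.3 kcal/mol (so far does the span reach from its median); no error of a continuum model is in that margin, only the spread of the shift; with 0.3 kcal/mol of margin on 0.4 kcal/mol, eight cases of ten share the sign of the shift, while its size runs from -0.5 kcal/mol to -0.1 kcal/mol. Worked through for this step, 6.4 kcal/mol less 0.4 kcal/mol equals 6.0 kcal/mol; the calculation in the conductor-like model of acetonitrile gives 5.9 kcal/mol; the two lie 0.1 kcal/mol apart, inside the margin; had nothing been taken off, 0.5 kcal/mol would lie between the two.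

How often such an estimate holds was counted on some computed cases of the class; for further cases it may hold less often.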